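In the reactant `Fc1cccc([C@H:5]2[CH:4]=[CH:6][CH:2]=[CH:3]2)c1` the five-membered ring has one saturated carbon, C5, which carries both the hydrogen H5 and the fluorophenyl group. Its ring neighbours are C4 and C3. The two double bonds of the ring are C4-C6 and C2-C3.

What has to change to reach `Fc1cccc([C:5]2=[CH:4][CH:6]=[CH:2][CH2:3]2)c1`? H5-C5 breaks and H5-C3 forms. C5-C4 rises to a double bond and so does C6-C2, while C4-C6 drops to a single bond and C2-C3 drops to a single bond. In the product the aryl group stands on a carbon of the diene, and C3 is the saturated ring carbon.

How high should the climb be? The forecaster reasoned that the ring keeps the two ends of the migration close to each other. It reasoned that the aryl group would begin to conjugate with the ring on the way up, so that the barrier should lie slightly below that of the unsubstituted ring.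

Which side should lie lower? The forecaster expected the product to be stabilised by conjugation of the aryl group with the diene, a link that it thought absent in the reactant. The fluorine was expected to change this only weakly.

Before any energy, the convention: barriers are counted from the reactant at its lowest located minimum; unless something else is named they are given in electronic energy, in the gas phase, at ωB97M-V/def2-TZVP//B3LYP-D3(BJ)/def2-SVP.

For the saddle point the calculation finds a barrier of 24.3 kcal/mol in electronic energy above the reactant at its lowest located minimum at ωB97M-V/def2-TZVP//B3LYP-D3(BJ)/def2-SVP in the gas phase. On the height of this climb, the blind forecast of 25.0 kcal/mol for the barrier in electronic energy above the reactant at its lowest located minimum at ωB97M-V/def2-TZVP//B3LYP-D3(BJ)/def2-SVP in the gas phase was 0.7 kcal/mol too high, which counts as a hit.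

The blind forecast of -4.0 kcal/mol for the reaction energy in electronic energy between the separate, relaxed molecules of the two sides at ωB97M-V/def2-TZVP//B3LYP-D3(BJ)/def2-SVP in the gas phase was 1.0 kcal/mol too high, which counts as a hit.

What do the other kinds of energy make of the same saddle point? With the vibrational ground level included, going from electronic energy to electronic energy with zero-point energy at B3LYP-D3(BJ)/def2-SVP in the gas phase lowers the barrier, counted from the reactant at its lowest located minimum, by 2.2 kcal/mol. The enthalpy of activation is the difference in heat content between saddle point and starting minimum, thermal terms included. For it, going from electronic energy to enthalpy at B3LYP-D3(BJ)/def2-SVP in the gas phase lowers the barrier, counted from the reactant at its lowest located minimum, by 2.4 kcal/mol. The harmonic treatment yields a barrier of 22.5 kcal/mol in free energy (harmonic, 1 atm) above the reactant at its lowest located minimum at ωB97M-V/def2-TZVP//B3LYP-D3(BJ)/def2-SVP in the gas phase. Treating the soft vibrations differently and changing the standard state leads to a barrier of 22.3 kcal/mol in free energy (low modes after Grimme, 1 M) above the reactant at its lowest located minimum at ωB97M-V/def2-TZVP//B3LYP-D3(BJ)/def2-SVP in the gas phase.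

From where else can one count? The path itself ends in a minimum on the reactant side, and from there the computed value is a barrier of 24.1 kcal/mol in electronic energy above the minimum at the reactant end of the path at ωB97M-V/def2-TZVP//B3LYP-D3(BJ)/def2-SVP in the gas phase.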